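`C[C:5]([CH3:10])=[CH:3][CH-:2][N+:8]#[C:6]c1ccccc1F`

Which bonds change in this step, and what barrier does the calculation give for it? The reacting carbon C6 carries an ortho-fluorophenyl group and is triply bonded to N8, and the other reacting carbon, C10, is a methyl group on C5, which bears a second methyl group. Drawn with labels, the reaction is `C[C:5]([CH3:10])=[CH:3][CH-:2][N+:8]#[C:6]c1ccccc1F>>C[C:5](=[CH2:10])/[CH:3]=[CH:2]\[N:8]=[CH:6]\c1ccccc1F`. The step drawn here, read from left to right, is a [1,6] shift of hydrogen from a methyl group, cis to the dipole on the far carbon of the vinyl group, to the nitrile carbon of a C-vinyl nitrile ylide, giving a 2-azatriene. In the reactant, N8 bears a formal positive charge and C2 a formal negative charge, and C2 is joined to C3, which is doubly bonded to C5. H10 passes from C10 to C6: H10-C10 breaks and H10-C6 forms. C6 then holds the former H10 beside the fluorophenyl group, and its triple bond to N8 appears in the product as a double bond. C10, left with two hydrogens, becomes a methylene end: C10-C5 rises to a double bond. C5-C3 drops to a single bond, and C3-C2 rises to a double bond. The drawing places C5 and N8 cis across C3-C2. The product carries no formal charge. The barriers told here are electronic energies, all at B3LYP-D3(BJ)/def2-SVP; a barrier is counted from the reactant at its lowest located minimum; the geometries are those optimised in the gas phase, and a solvent model enters by single-point energies on them. This step's barrier stands at 13.4 kcal/mol in a conductor-like polarizable continuum model of acetonitrile and at 14.1 kcal/mol in the SMD (solvation model based on density) continuum model of acetonitrile: the change of model shifts the barrier by +0.7 kcal/mol. Across the 166 steps counted in this class, the same change of model shifts the barrier by +0.6 kcal/mol in the median, and by +0.5 kcal/mol to +0.8 kcal/mol in eight of ten; this step, itself counted, lies within that span. Turning to a further step of this class, the barrier in the conductor-like model of acetonitrile plus 0.6 kcal/mol serves as the estimate of the one in the SMD model of acetonitrile, the margin being 0.2 kcal/mol, the span's greatest distance from the median; what the margin covers is the shift's spread among the counted steps, not a model's error. Worked through for this step, 13.4 kcal/mol plus 0.6 kcal/mol equals 14.0 kcal/mol; the barrier computed in the SMD model of acetonitrile is 14.1 kcal/mol, a distance of 0.1 kcal/mol, inside the margin; without the 0.6 kcal/mol of the rule the gap is 0.7 kcal/mol.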